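Let us put the step on the board: `CC1(C)O[C@H]2O[C@H](Cn3cc(CO)nn3)[C@H]([OH:4])[C@H]2O1.CN(C)c1cc[n+:6]([C:5](C)=O)cc1.CC(C)C(=O)[O-:9]>>CC1(C)O[C@H]2O[C@H](Cn3cc(CO)nn3)[C@H]([O:4][C:5](C)=O)[C@H]2O1.CC(C)C(=O)[OH:9].CN(C)c1cc[n:6]cc1`. The forecaster had the structures, the bonds that change, the method and what was asked, and no number. The forecaster thought of the secondary ring hydroxyl oxygen O4 attacking an activated acetyl carbon C5. It reasoned that the acetyl dimethylaminopyridinium would be a very reactive electrophile. The dimethylamino group should temper this somewhat. In the gas phase the reactants should lie as a tightly bound ion pair. The forecaster reasoned that this electrostatic stabilisation would raise the barrier. The carboxylate should be positioned for its work, and it should be a strong base in the gas phase. The acetonide and the triazolylmethyl arm should add a cost at the hydroxyl group. The forecaster concluded on a single figure for the barrier.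

Then it pictured the transition state. The forecaster expected C5-N6 to stretch because the neutral pyridine should be a good leaving group. It expected O4-C5 to be well developed but long. The forecaster reasoned that the strongly electrophilic cation and the basic carboxylate would allow attack from some distance. It guessed one length for each of these two bonds.

What happens here is an acyl transfer from an acyl pyridinium ion to an alcohol, with a carboxylate taking the proton.

Now we read the drawing ourselves. On the substrate O4 carries H4, in the cation C5 is bonded to N6, and O9 is the carboxylate oxygen of the isobutyrate. O4-C5 forms and H4-O9 forms, while C5-N6 breaks and O4-H4 breaks.

So we turn to the calculation. The origin of the energies and geometries is OrbMol v2 (a neural network potential). The potential aims to copy ωB97M-V with def2-TZVPD. A small network taught on like steps at the potential's target DFT level adjusted the electronic energies and left the geometries unchanged. Barriers are counted from the minimum on the reactant side, in gas-phase electronic energy; in that minimum the molecules lie together as a single complex.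

How high is the step? We find an activation barrier of 14.9 kcal/mol. The blind guess of 14.0 kcal/mol for the barrier proved 0.9 kcal/mol too low. For the balance of the step, the calculation returns a reaction energy of -6.4 kcal/mol, between the two end minima, where the products stay together as one complex. Only one starting conformer and arrangement of the partners was followed.

Let us look at the proton H4 on the board. Its bond to O4 shows an O4-H4 distance of 1.00 Å at the reactant end of the path and an O4-H4 distance of 1.47 Å in the transition structure. Its bond to O9 shows H4-O9 of length 1.05 Å at the transition state and an H4-O9 distance of 0.98 Å at the product end of the path.

We want bond orders beside these distances. The Wiberg bond orders were taken from GFN2-xTB. Around H4 we have an O4-H4 bond order of 0.16 in the transition state and an H4-O9 bond order of 0.67. Around C5 we have an O4-C5 bond order of 0.42 and a C5-N6 bond order of 0.79.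

Now the two heavy-atom lengths on our board. The bond from the hydroxyl oxygen to the acetyl carbon has O4-C5 of length 1.37 Å at the end of the path and an O4-C5 distance of 1.85 Å in the transition state. The forecast of 1.75 Å for O4-C5 ended up 0.10 Å too short. The bond from the acetyl carbon to the pyridine nitrogen has C5-N6 of length 1.47 Å at the path's start and a C5-N6 distance of 1.55 Å in the transition structure. The guess of 1.75 Å for C5-N6 ended up 0.20 Å too long. The electronic energies include no zero-point energy, while a hydrogen moves in this step. A hydrogen bond that is not drawn joins a hydroxyl hydrogen that stays on its atom to O9 at all three points. The path ends with the pyridine off the carbon, and a shallow adduct in between cannot be ruled out at the reference level.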